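`c1ccc([C:1]#[N+:6][S-:9])cc1.CC(=O)OCC[C:2]#[CH:4]`

Two bonds have to be made here, C1-C2 and S9-C4, and you can read them off the reaction as drawn: `c1ccc([C:1]#[N+:6][S-:9])cc1.CC(=O)OCC[C:2]#[CH:4]>>CC(=O)OCC[c:2]1[c:1](-c2ccccc2)[n:6][s:9][cH:4]1`. No pair of atoms comes apart on the way, and nothing leaves.

Start with the left partner. It holds a chain of three atoms, C1, N6 and S9, with C1 joined to N6 by a triple bond and N6 joined to S9 by a single bond. N6 carries the formal positive charge, S9 carries the formal negative one, and C1 bears a phenyl ring.

Now turn to the right partner. C2 and C4 are joined by a triple bond, C4 carries a hydrogen, and C2 carries a two-carbon chain that ends in the ester group.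

You can now see what has to meet what: C1 goes to C2, and S9 goes to C4. Walk round the ring of the product and you pass C2, C1, N6, S9 and C4. The drawn ring has five members. In it, C1 bears the phenyl ring, C2 bears the chain with the ester group, and C4 bears its hydrogen. C1-N6 and C2-C4, triple bonds in the partners, stand as bonds of that ring.

As drawn, from left to right, this step is a 1,3-dipolar cycloaddition of a nitrile sulfide to an alkyne.

You need two conventions for the numbers to come. From here on, the level is B3LYP-D3(BJ)/def2-SVP in the gas phase, the energies are given in electronic energy and a barrier is counted from the complex of the two partners, unless something else is named. For the bonds, bond orders are Wiberg bond orders in the IAO basis. Along the path the bonds change in one stage.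

Where does the transition state lie? The transition state is reached at 25% of the stretch of the path in which the bonds change. Look at the distances C1-C2 and S9-C4 there: 25% into the stretch of the path in which the bonds change, the electronic energy at B3LYP-D3(BJ)/def2-SVP in the gas phase stands at 17.8 kcal/mol above the complex of the two partners; C1-C2 is 2.35 Å long (bond order 0.23), S9-C4 is 2.63 Å long (0.27).

How high is that climb? The calculation finds a barrier that comes to 17.8 kcal/mol in electronic energy above the complex of the two partners at B3LYP-D3(BJ)/def2-SVP in the gas phase. Beside it stands a barrier that comes to 20.0 kcal/mol in electronic energy above the complex of the two partners at ωB97M-V/def2-TZVP//B3LYP-D3(BJ)/def2-SVP in the gas phase.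

How far have the bonds come at that point? Judged by how far the bond changes have come at the transition state, 20% on average (under 40% early, over 60% late), the transition state is early; the per cent of the stretch says where it lies on the way, which is another measure.

Now stay with C1-C2 and S9-C4, and move on along the path: 98% into the stretch of the path in which the bonds change, the electronic energy at B3LYP-D3(BJ)/def2-SVP in the gas phase stands at 55.7 kcal/mol below the complex of the two partners; C1-C2 is 1.48 Å long (bond order 1.15), S9-C4 is 1.89 Å long (1.11). From the point at 98% of that stretch the energy has 12.8 kcal/mol yet to fall to the minimum at the product end of the path. The calculation gives the step a -68.5 kcal/mol reaction energy in electronic energy between the minima at the two ends of the path at B3LYP-D3(BJ)/def2-SVP in the gas phase. With the geometries unchanged, a better level, ωB97M-V/def2-TZVP, gives this step a reaction energy of -76.5 kcal/mol.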